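Consider the reaction `[H]/[N:2]=[CH:5]/C.O[CH2:4][CH:6]1N[CH2:9]1>>C[CH:5]([NH2:2])[CH2:9]N/[CH:6]=[CH:4]\O`, in which an imine and a hydroxymethyl-substituted aziridine give one open-chain molecule. How high is the barrier, and which of the two new bonds, N2-H4 or C5-C9, is further along at the transition state? The convention of the answer is this: unless something else is named, an energy here is an electronic energy at B3LYP-D3/TZVP in the gas phase, and a barrier is counted from the separate reactants, each as the data set optimised it on its own. The energies are the RGD1 data set's own, at B3LYP-D3/TZVP; the set assigned the saddle point to this reaction with a trained classifier and reports no path followed from it at a DFT level; bond orders and charges are ours, at B3LYP-D3(BJ)/def2-SVP on the data set's geometries.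

The solution begins with the drawn structures. In the reactant `O[CH2:4][CH:6]1N[CH2:9]1`, C4 carries a hydroxyl group and the hydrogen H4, and it is bonded to the ring carbon C6. C6, the ring nitrogen and the methylene carbon C9 make up the three-membered ring. In the reactant `[H]/[N:2]=[CH:5]/C`, N2 and C5 share a double bond. In the product `C[CH:5]([NH2:2])[CH2:9]N/[CH:6]=[CH:4]\O`, the three-membered ring is gone. C9 remains on its nitrogen but is now attached to C5, and the former H4 sits on N2. Four bonds therefore have to be accounted: C5-C9 forms, N2-H4 forms, C9-C6 breaks and C4-H4 breaks. Alongside these, C4-C6 rises to a double bond, and C5-N2 drops to a single bond. The atoms H4, N2, C5, C9, C6 and C4 close a ring of six at the transition state.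

What remains open is how the hydrogen transfer and the carbon exchange compare at the saddle point. To fix the terms, bond orders are Wiberg bond orders in the IAO basis and charges are IAO charges, at B3LYP-D3(BJ)/def2-SVP on the data set's geometries. For the hydrogen, the geometry shows an N2-H4 distance of 1.15 Å at the transition state and a C4-H4 distance of 1.59 Å. For the carbon skeleton it shows a C5-C9 distance of 2.33 Å and a C9-C6 distance of 1.80 Å. How far has each new bond come? In terms of bond order, N2-H4 stands at 69% of its change in bond order, and C5-C9 stands at 36% of its change in bond order. The question posed is answered directly: at the transition state, N2-H4 is further along than C5-C9. On the two bonds to H4, C4-H4 and N2-H4 are about equally far along at the transition state. For the breaking ring bond, C9-C6 stands at 43% of its change in bond order at the transition state. Where does the saddle point stand overall? Here on average the four forming and breaking bonds stand at 55% of their change in bond order, and the saddle point is central.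

How high is the climb? The calculation gives a barrier of 54.6 kcal/mol in electronic energy at B3LYP-D3/TZVP in the gas phase (above the separate reactants, each as the data set optimised it on its own). For the balance of the two sides it gives a reaction energy of -31.2 kcal/mol in electronic energy at B3LYP-D3/TZVP in the gas phase (between the molecules of the two sides, each as the data set optimised it on its own). For the back reaction it gives a reverse barrier of 85.8 kcal/mol in electronic energy at B3LYP-D3/TZVP in the gas phase (above the product as the data set optimised it on its own).

Answer: a barrier of 54.6 kcal/mol in electronic energy at B3LYP-D3/TZVP in the gas phase (above the separate reactants, each as the data set optimised it on its own); N2-H4 further along than C5-C9 at the transition state.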